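How high is the barrier when this ring leaves its chair? We begin at the whiteboard, with the drawing.

`c1c2nc([NH:7][C@H:6]3[CH2:5][CH2:1][C@H:2]([CH2:4][CH2:8]3)[n:3]3c(OC)nc4c3nccc4)sc2ccc1`

The moving part is the cyclohexane ring itself, C2-C4-C8-C6-C5-C1. C2 carries N3 of a fused bicyclic heteroaromatic group with a methoxy group on it, and C6, across the ring, carries N7, an amino nitrogen bonded to a benzothiazole. No bond forms or breaks: this is a cyclohexane ring moving out of its chair. The chair is the one in which N3 on C2 is equatorial and N7 on C6 is axial. The path starts from this chair, which need not be the lower one. The energies and structures were computed with the neural network potential OrbMol v2. Before we open the output, we set down what a blind forecast made of this picture.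

The forecaster, given only the drawing and the motion, began with the cost already stored in the start: the axial nitrogen arm had gauche contacts with the ring, yet the nitrogen was small and its benzothiazole could rotate away, so that cost looked minor. Leaving the chair needed the familiar half-chair-like transition state, with torsions eclipsing around most of the ring. The forecaster took bare cyclohexane as the yardstick and reasoned that part of the axial strain was released on the way up, which trimmed the barrier. The group on C2 resisted flattening at its end of the ring, its methoxy and ring nitrogen neighbours crowding the hydrogen on C2 and the methylenes C1 and C4, so the forecaster had the ring pucker mainly on the far side, with C6 moving. For the end point the forecaster pictured a twist-boat with both substituents pseudo-equatorial, a form open to this cis pair. Its energy was taken as the bare ring cost of that form minus the released axial cost, with perhaps a weak dispersion contact of the axial arm lost along the way.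

Now we open the output and put the forecast beside it, one number at a time. From the chair the ring passes to a boat-like form. The zero is the starting minimum, with gas-phase electronic energy, if nothing else is said. The path reaches a saddle point 7.0 kcal/mol above the start in electronic energy. The barrier comes from a single initial conformer. On the barrier in electronic energy the forecaster gave 9.5 kcal/mol, which is 2.5 kcal/mol too high. Beside it we write a free energy barrier of 7.0 kcal/mol at 298 K (low modes treated after Grimme). Next we turn to the end of the step. The step ends 3.9 kcal/mol above its start in electronic energy. On end minus start in electronic energy the forecaster offered 4.5 kcal/mol, which is 0.6 kcal/mol too high. The free energy of the step at 298 K comes to 3.9 kcal/mol. The potential stands in for ωB97M-V with def2-TZVPD. The boat-like form has a barrier of 3.1 kcal/mol in electronic energy for the way back. Last, we check the ring itself. In the chair the ring's puckering amplitude is 0.55 Å, at the transition state 0.58 Å, in the boat-like form 0.74 Å. We stop the path at this minimum. The step stops before the opposite chair, which was not calculated.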